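`CC[N+:2](=[CH2:1])[O-:6].NC(=O)[CH:5]=[CH2:9]`

The reacting atoms C1, N2, O6, C9 and C5 form a ring of five atoms at the transition state, which is endo and has the amide carbonyl group s-cis to the double bond C5-C9. One partner, `CC[N+:2](=[CH2:1])[O-:6]`, carries a formal positive charge on N2 and a formal negative charge on O6, with the methylene carbon C1 doubly bonded to N2. The other partner, `NC(=O)[CH:5]=[CH2:9]`, offers the double bond C5-C9, and C5 bears the primary amide group. Two bonds form: C1-C5 closes as a new bond, and O6-C9 closes as a new bond. In the same step C1-N2 drops to a single bond, and C5-C9 drops to a single bond. The product `CC[N:2]1[CH2:1][C@@H:5](C(N)=O)[CH2:9][O:6]1` is a saturated ring with the formal charges gone. How high is the saddle point of this step, and which of several correct numbers is meant by that? A convention comes before any value: barriers are counted from the separated molecules; unless something else is named they are given in electronic energy, in the gas phase, at ωB97M-V/def2-TZVP//B3LYP-D3(BJ)/def2-SVP. In that convention the calculation gives a barrier in electronic energy above the separated molecules at ωB97M-V/def2-TZVP//B3LYP-D3(BJ)/def2-SVP in the gas phase that comes to 6.1 kcal/mol. What happens to this number as the kind of energy is changed? Zero-point energy is the vibrational energy that a molecule keeps even in its ground vibrational state. With this term included the saddle point has a barrier in electronic energy with zero-point energy above the separated molecules at ωB97M-V/def2-TZVP//B3LYP-D3(BJ)/def2-SVP in the gas phase that comes to 8.2 kcal/mol. Next in the sequence stands a barrier in enthalpy above the separated molecules at ωB97M-V/def2-TZVP//B3LYP-D3(BJ)/def2-SVP in the gas phase that comes to 7.3 kcal/mol. The step to free energy leads to a barrier in free energy (harmonic, 1 atm) above the separated molecules at ωB97M-V/def2-TZVP//B3LYP-D3(BJ)/def2-SVP in the gas phase that comes to 21.5 kcal/mol. How do the low modes enter? Treated in the other way, they yield a barrier in free energy (low modes after Grimme, 1 atm) above the separated molecules at ωB97M-V/def2-TZVP//B3LYP-D3(BJ)/def2-SVP in the gas phase that comes to 21.8 kcal/mol. The standard state is the last choice of this kind, and changing it in the harmonic treatment leaves a barrier in free energy (harmonic, 1 M) above the separated molecules at ωB97M-V/def2-TZVP//B3LYP-D3(BJ)/def2-SVP in the gas phase that comes to 19.6 kcal/mol. With both changes made, the computed value is a barrier in free energy (low modes after Grimme, 1 M) above the separated molecules at ωB97M-V/def2-TZVP//B3LYP-D3(BJ)/def2-SVP in the gas phase that comes to 19.9 kcal/mol. From where is the count taken? The two partners can meet in a complex ahead of the saddle point, and this complex is a second starting point. Counted from it, the same saddle point shows a barrier in electronic energy above the complex of the two partners at ωB97M-V/def2-TZVP//B3LYP-D3(BJ)/def2-SVP in the gas phase that comes to 12.3 kcal/mol. In free energy the same zero gives a barrier in free energy (harmonic, 1 atm) above the complex of the two partners at ωB97M-V/def2-TZVP//B3LYP-D3(BJ)/def2-SVP in the gas phase that comes to 15.3 kcal/mol. How far apart do the two zeros lie at the level of the geometry? There, counted from the complex of the two partners the barrier in electronic energy at B3LYP-D3(BJ)/def2-SVP in the gas phase is 8.6 kcal/mol higher than counted from the separated molecules. One caution: in a basis of this size each partner borrows the other's basis functions once the two are close, which lowers the complex and the transition state by a few kcal/mol against the separated molecules (basis-set superposition).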